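`Fc1cccc([C@:4]23O[C@H:1]([CH:2]=[CH:9]2)[C:7](C(F)(F)F)=[C:5]3C(F)(F)F)c1>>Fc1cccc(-[c:4]2o[cH:1][cH:2][cH:9]2)c1.FC(F)(F)[C:7]#[C:5]C(F)(F)F`

`FC(F)(F)[C:7]1=[C:5](C(F)(F)F)[C@@:4]2(C3CC3)O[C@@H:1]1[CH:2]=[CH:9]2>>FC(F)(F)[C:7]#[C:5]C(F)(F)F.C1CC1[c:4]1o[cH:1][cH:2][cH:9]1`

The pair shown is made of two reactions of a single class: each time, from left to right as drawn, a retro-Diels-Alder loss of an alkyne from a 7-oxanorbornadiene to a furan.

One group separates the two reactions: the 3-fluorophenyl member carries a 3-fluorophenyl ring on C4, and the cyclopropyl member carries a cyclopropyl ring on that carbon. On the left-hand side of each reaction stands a single molecule with a bridged ring. Its carbon ring runs C1, C2, C9, C4, C5, C7, and an oxygen bridges C1 and C4. C2 and C9 share a double bond, as do C5 and C7, and C5 and C7 each bear a trifluoromethyl group. On the right-hand side of each reaction stand two molecules: a furan, whose ring holds the oxygen, C1, C2, C9 and C4, and an alkyne, whose two triple-bonded carbons are C7 and C5.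

In both members, C4-C5 and C1-C7 are gone on the right-hand side, and no bond joins two atoms that were unjoined on the left-hand side. C4-C9 rises to a double bond, C2-C1 rises to a double bond, C9-C2 drops to a single bond, and C7-C5 rises to a triple bond. On the left-hand side the changed group sits on C4, an atom whose bonds change, with C5 and C9 next to it. On the right-hand side it sits on C4 of the furan, and the alkyne holds no part of it.

The four reaction energies are electronic energies, computed for the gas phase; either member's reaction energy is a difference between the separate, relaxed molecules of the two sides: right-hand side less left-hand side; at neither level is a structure relaxed again: reactants and products stand as optimised at B3LYP-D3(BJ)/def2-SVP; lower means more negative or less positive, and a lower member is named only where the two differ by more than 1.0 kcal/mol.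

At B3LYP-D3(BJ)/def2-SVP the 3-fluorophenyl member shows a reaction energy of 19.9 kcal/mol, the cyclopropyl member one of 24.7 kcal/mol: the 3-fluorophenyl member is lower in reaction energy by 4.8 kcal/mol.

At ωB97M-V/def2-TZVP, 23.6 kcal/mol is computed as the reaction energy of the 3-fluorophenyl member, 27.0 kcal/mol as that of the cyclopropyl member; the 3-fluorophenyl member's reaction energy is the lower of the two, by 3.4 kcal/mol.

The cyclopropyl member's reaction energy less the 3-fluorophenyl member's equals the energy of an exchange on paper, in which the cyclopropyl member's reaction runs forwards and the 3-fluorophenyl member's backwards.

As the level changes, the 3-fluorophenyl member's reaction energy shifts by +3.7 kcal/mol, the cyclopropyl member's by +2.3 kcal/mol: the difference goes from +4.8 kcal/mol to +3.4 kcal/mol, a change of 1.4 kcal/mol.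

For 202 counted pairs from 157 reactions of the class, a pair's difference changes by a median of 0.4 kcal/mol, against 1.8 kcal/mol for a reaction energy alone, both as sizes; in eight pairs out of ten the change is 1.2 kcal/mol or less; of 108 pairs with a lower member at B3LYP-D3(BJ)/def2-SVP, that member is still the lower at ωB97M-V/def2-TZVP in 98, the other one in none, and the call is too close in 10; the pairs counted for the class include this pair.

For a pair of the class that was not counted, take the difference as it stands at B3LYP-D3(BJ)/def2-SVP and use that value at ωB97M-V/def2-TZVP: eight pairs out of ten stay within 1.2 kcal/mol; the lower member stays the lower in 98 of 108 pairs that can be ranked; a difference changes by 0.4 kcal/mol in the median, a reaction energy on its own shifts by 1.8 kcal/mol: at least twice as much; the counts compare one setting with the other and give no verdict on either level.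

This pair: a change of 1.4 kcal/mol in the difference, outside the 1.2 kcal/mol that covers eight pairs in ten; at B3LYP-D3(BJ)/def2-SVP as at ωB97M-V/def2-TZVP, the lower reaction energy belongs to the 3-fluorophenyl member.

How often such an estimate holds was counted on some computed cases of the class; for further cases it may hold less often.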